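`COC(=O)[C:6](C(C)=O)=[N+:7]=[N-:5].C/[CH:1]=[CH:2]\[N+](=O)[O-]`

C6 carries an ester group and an acetyl group and is bonded to N7, with N5 at the end of the diazo unit. C2 carries the nitro group, C1 carries a methyl group, and C2-C1 is drawn as a double bond. The reaction as drawn is `COC(=O)[C:6](C(C)=O)=[N+:7]=[N-:5].C/[CH:1]=[CH:2]\[N+](=O)[O-]>>COC(=O)[C@:6]1(C(C)=O)[N:7]=[N:5][C@@H:1](C)[C@H:2]1[N+](=O)[O-]`. The step drawn here, read from left to right, is a 1,3-dipolar cycloaddition of a diazo compound to an alkene. C6-C2 and N5-C1 are the two new bonds, C2-C1 drops to a single bond, and so does C6-N7. The product is a ring of five atoms: C6, N7, N5, C1 and C2.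

The forecaster reasoned that the ester and acetyl groups on C6 would make the diazo compound a sluggish partner for a nitroalkene, with both sides poor in electrons. It reasoned as well that bonding C6 to the nitro-bearing C2 would be the less natural direction. Both points should push the barrier up. The forecaster expected the change of two pi bonds into two sigma bonds to release energy, and it thought the lost conjugation at C6 and the quaternary carbon in the product would trim that gain.

Now the height of the climb: unless something else is named, an energy here is an electronic energy at ωB97M-V/def2-TZVP on geometries from B3LYP-D3(BJ)/def2-SVP in the gas phase and a barrier is counted from the separated molecules. The calculation arrives at a 23.8 kcal/mol barrier at ωB97M-V/def2-TZVP//B3LYP-D3(BJ)/def2-SVP in the gas phase, in electronic energy, above the separated molecules. The blind forecast of 24.0 kcal/mol for the barrier in electronic energy above the separated molecules at ωB97M-V/def2-TZVP//B3LYP-D3(BJ)/def2-SVP in the gas phase lies 0.2 kcal/mol over the calculated value and counts as a hit.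

The same saddle point also carries a 31.1 kcal/mol barrier at ωB97M-V/def2-TZVP//B3LYP-D3(BJ)/def2-SVP in the gas phase, in electronic energy, above the complex of the two partners. The method that supplied the geometries gives the gap between the two zeros directly. Counted from the complex of the two partners the barrier in electronic energy at B3LYP-D3(BJ)/def2-SVP in the gas phase is 11.7 kcal/mol higher than counted from the separated molecules. The depth of the complex is no sharp number here: in a double-zeta basis close partners borrow each other's basis functions, and that lowers both the complex and the transition state by a few kcal/mol against the separated molecules.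

Now keep the geometries and change the method. The barrier in electronic energy above the separated molecules in the gas phase, always with the saddle point and the minima on both sides as optimised at B3LYP-D3(BJ)/def2-SVP, comes to 18.1 kcal/mol at B3LYP-D3(BJ)/def2-SVP, 22.3 kcal/mol at M06-2X/6-311+G(d,p), 21.8 kcal/mol at PBE0-D3(BJ)/def2-TZVP, 27.2 kcal/mol at ωB97X-D/def2-TZVP and 23.8 kcal/mol at ωB97M-V/def2-TZVP. Set against the geometry's own level, going from B3LYP-D3(BJ)/def2-SVP to M06-2X/6-311+G(d,p)//B3LYP-D3(BJ)/def2-SVP, in electronic energy in the gas phase, raises the barrier, counted from the separated molecules, by 4.2 kcal/mol. Next, going from B3LYP-D3(BJ)/def2-SVP to PBE0-D3(BJ)/def2-TZVP//B3LYP-D3(BJ)/def2-SVP, in electronic energy in the gas phase, raises the barrier, counted from the separated molecules, by 3.7 kcal/mol. Then going from B3LYP-D3(BJ)/def2-SVP to ωB97X-D/def2-TZVP//B3LYP-D3(BJ)/def2-SVP, in electronic energy in the gas phase, raises the barrier, counted from the separated molecules, by 9.1 kcal/mol.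

That leaves the place where the step ends. The step comes with a reaction energy of -12.1 kcal/mol at ωB97M-V/def2-TZVP//B3LYP-D3(BJ)/def2-SVP in the gas phase, in electronic energy, between the minima at the two ends of the path. A second count gives a reaction energy of -3.2 kcal/mol at B3LYP-D3(BJ)/def2-SVP in the gas phase, in electronic energy, between the minima at the two ends of the path. A third count gives a reaction energy of -26.9 kcal/mol at ωB97M-V/def2-TZVP//B3LYP-D3(BJ)/def2-SVP in the gas phase, in electronic energy, between the separate, relaxed molecules of the two sides. The blind forecast of -22.0 kcal/mol for the reaction energy in electronic energy between the separate, relaxed molecules of the two sides at ωB97M-V/def2-TZVP//B3LYP-D3(BJ)/def2-SVP in the gas phase lies 4.9 kcal/mol over the calculated value.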